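Look at what is drawn before anything else. The diazo partner `C[C:9](C)=[N+:3]=[N-:2]` has two methyl groups on C9 and no hydrogen there. Next to C9 stands N3, with its formal positive charge, and beyond that the end nitrogen N2, with its formal negative charge. The other partner, `[CH:5]#[C:6]c1ccco1`, has a furan ring on C6, joined through the ring carbon that sits next to the furan oxygen. The other alkyne carbon, C5, carries one hydrogen and nothing else. Written out with labels on the reacting atoms, the reaction is `C[C:9](C)=[N+:3]=[N-:2].c1coc([C:6]#[CH:5])c1>>C[C:9]1(C)[N:3]=[N:2][C:6](c2ccco2)=[CH:5]1`.

The step drawn here, read from left to right, is a 1,3-dipolar cycloaddition of a diazo compound to an alkyne.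

Two bonds form, and the drawing says which atoms pair up. C9-C5 joins the carbon with the two methyl groups to the carbon with the hydrogen. N2-C6 joins the end nitrogen to the carbon with the furan ring. The product `C[C:9]1(C)[CH:5]=[C:6](c2ccco2)[N:2]=[N:3]1` has a new five-membered ring made of C9, N3, N2, C6 and C5, and the furan ring stays on C6. In that ring C9 holds both methyl groups, and C5 keeps its hydrogen. C9-N3 drops to a single bond. N3-N2 and C5-C6 are both drawn double in the product.

Unless the sentence names something else, read every energy as electronic energy at B3LYP-D3(BJ)/def2-SVP in the gas phase and every barrier as measured from the complex of the two partners. Bond orders are Wiberg bond orders in the IAO basis.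

A chemist planning this reaction wants to see the two new bonds, so take C9-C5 and N2-C6 as the pair to watch: at 2% of the stretch of the path in which the bonds change, the electronic energy at B3LYP-D3(BJ)/def2-SVP in the gas phase is 9.0 kcal/mol above the complex of the two partners, with C9-C5 at 2.60 Å (bond order 0.07), N2-C6 at 2.74 Å (0.05).

How high is the barrier? The calculation puts the climb at a barrier of 14.0 kcal/mol at B3LYP-D3(BJ)/def2-SVP in the gas phase, in electronic energy, above the complex of the two partners. Right beside it stands a barrier of 15.1 kcal/mol at ωB97M-V/def2-TZVP//B3LYP-D3(BJ)/def2-SVP in the gas phase, in electronic energy, above the complex of the two partners.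

Where does the transition state lie? Early or late is judged here by the bond orders: on average the two forming bonds have come 23% of their way at the transition state (early under 40%, late over 60%), which makes it early; the place on the way, in per cent of the stretch, is a second measure. Along the path the bonds change in one stage.

Now C9-C5 and N2-C6 again: at 29% of the stretch of the path in which the bonds change, the electronic energy at B3LYP-D3(BJ)/def2-SVP in the gas phase is 14.0 kcal/mol above the complex of the two partners, with C9-C5 at 2.22 Å (bond order 0.29), N2-C6 at 2.47 Å (0.19).

From the point at 29% of that stretch the energy has 63.6 kcal/mol yet to fall to the minimum at the product end of the path. The step as a whole comes out with a reaction energy of -49.6 kcal/mol at B3LYP-D3(BJ)/def2-SVP in the gas phase, in electronic energy, between the minima at the two ends of the path.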